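The diene `C/[CH:6]=[CH:7]/[CH:4]=[CH2:9]` is a chain of four conjugated carbon atoms, C6, C7, C4 and C9, read from one end to the other. C6 bears a methyl group and one hydrogen atom, whereas C9 is an unsubstituted methylene end. The dienophile `CN1C(=O)[CH:1]=[CH:5]C1=O` is a five-membered imide ring whose nitrogen atom carries a methyl group. Its carbon-carbon double bond joins C1 and C5, and each of these two atoms is bonded directly to one carbonyl carbon of the ring.

The drawn structures fix what must happen when the two molecules combine. C9-C1 forms and C6-C5 forms, each joining one end of the diene to one carbon atom of the dienophile. C9-C4, C7-C6 and C1-C5 each drop to a single bond, and C4-C7 rises to a double bond. The new cyclohexene ring shares the C1-C5 edge with the imide ring. In the whole reaction, `C/[CH:6]=[CH:7]/[CH:4]=[CH2:9].CN1C(=O)[CH:1]=[CH:5]C1=O>>CN1C(=O)[C@H:1]2[CH2:9][CH:4]=[CH:7][C@@H:6](C)[C@H:5]2C1=O`, three stereocentres arise, at C1, C5 and C6.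

This is where the fork lies. Both paths change the same six bonds, and at the transition state of each the reacting atoms form a ring of six atoms. The paths are told apart by name and by product: the endo path gives `C[C@@H:6]1[CH:7]=[CH:4][CH2:9][C@@H:1]2C(=O)N(C)C(=O)[C@H:5]12`, the exo path gives `C[C@@H:6]1[CH:7]=[CH:4][CH2:9][C@H:1]2C(=O)N(C)C(=O)[C@@H:5]12`. The two products have the same configuration at C6 and opposite configurations at C1 and C5.

From the structures alone, one would expect the regiochemistry to be settled and only the orientation of the imide ring toward the diene to differ. The forecaster reasoned that the endo arrangement would bring the two carbonyl groups close to the inner diene carbons C7 and C4, and that this contact would stabilise the transition state. The forecaster thought that the exo arrangement would give up this stabilisation in return for some relief of repulsion near the methyl group on C6. It reasoned that a single methyl group on the diene terminus would ask for little room, so the penalty on the endo side should stay limited. The forecaster also argued that gas-phase electronic energies would exaggerate the advantage of the compact arrangement, so the gap should exceed the usual margin for simple acyclic dienophiles. The forecaster expected that the endo path would have the lower barrier.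

A convention for the energies comes first: barriers are counted from the separated molecules; unless something else is named they are given in electronic energy, in the gas phase, at ωB97M-V/def2-TZVP//B3LYP-D3(BJ)/def2-SVP. On the order of the two barriers, the blind forecast that the endo path would have the lower barrier holds: the barrier in electronic energy above the separated molecules at ωB97M-V/def2-TZVP//B3LYP-D3(BJ)/def2-SVP in the gas phase on the endo path, 10.8 kcal/mol, is lower than that on the exo path, 13.5 kcal/mol. The blind forecast of 2.5 kcal/mol for the gap by which the endo path would lie below the other, both barriers taken in electronic energy above the separated molecules at ωB97M-V/def2-TZVP//B3LYP-D3(BJ)/def2-SVP in the gas phase, came out 0.2 kcal/mol too small, which counts as a hit.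

The difference itself can be stated directly: the barrier in electronic energy above the separated molecules at ωB97M-V/def2-TZVP//B3LYP-D3(BJ)/def2-SVP in the gas phase of the endo path lies 2.7 kcal/mol below that of the exo path. As the verdict of the calculation, the endo path is favoured over the exo path, of the paths computed.

The next question is what sets the two saddle points apart in their electronic structure. For this, the charges are IAO charges and the bond orders are of Wiberg's kind, in the IAO basis, at B3LYP-D3(BJ)/def2-SVP. As to their place along the path, the transition state is early in both paths. Set side by side, the two paths are about the same in the mean share of their change in bond order that the two forming bonds have made, the charge on C9, the charge on C6, the charge on C1, the charge on C5 and the synchronicity, all at the transition state.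

The products are the next thing to compare, and here the reaction energy in electronic energy between the separate, relaxed molecules of the two sides at ωB97M-V/def2-TZVP//B3LYP-D3(BJ)/def2-SVP in the gas phase on the exo path, -48.1 kcal/mol, and that on the endo path, -48.4 kcal/mol, are about the same.

Finally the barriers can be taken at the level of the geometries themselves, where the barrier in electronic energy above the separated molecules at B3LYP-D3(BJ)/def2-SVP in the gas phase on the endo path, 4.0 kcal/mol, is lower than that on the exo path, 6.3 kcal/mol.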